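Which bonds have to be made and broken, and between which labelled atoms, when you read `C=C(/[CH:4]=[CH:7]\O)[N:1](C)O>>C=C1[CH-:4][C@@H:7](O)[N@+:1]1(C)O` from left to right? The bonds that change in this step: a carbon-nitrogen bond forms and a carbon-carbon double bond becomes a single bond; the members of its class, steps that start from one molecule, drawn from a public data set and recomputed here, share this pattern. The sorting looks at the changing bonds and at which of them share an atom, at nothing beyond in the molecule; the members hold up to 10 non-hydrogen atoms.

Now take the reactant piece by piece. What is its skeleton? It is an open chain of four carbons with two double bonds: a methylene end, the unlabelled carbon next to it, then C4 and C7. What hangs on that chain? The unlabelled carbon carries N1, a neutral nitrogen with three single bonds, whose other two partners are a methyl group and a hydroxy group. C4 carries one hydrogen. C7, at the other end of the chain, carries one hydrogen and a hydroxy group. Where does the new bond go? You can count three bonds from N1 along the chain to C7, and N1-C7 forms between those two atoms. C7-C4 drops to a single bond.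

What is new in the product? It holds a four-membered ring of one nitrogen and three carbons. And what does each labelled atom bear now? N1 carries a formal positive charge. C4 has a formal negative charge beside its one hydrogen. C7 has four single bonds, to hydrogen, the hydroxy oxygen, N1 and C4, and both C7 and N1 are drawn with a defined configuration.

The two barriers told here count from the minimum at the reactant end of the path; in this class one molecule passes through the saddle point; all at B3LYP-D3(BJ)/def2-SVP, geometries and harmonic frequencies too, as an ideal gas at 298.15 K and 1 atm. Zero-point energy, thermal enthalpy and entropy all change on the way up; the first two changes, and minus the temperature times the third, make the electronic barrier a free energy of activation. In electronic energy the barrier is 59.5 kcal/mol, in free energy 57.2 kcal/mol: this step's correction comes to -2.3 kcal/mol. Four in five of 77 counted steps of the class show a correction from -2.6 kcal/mol to 0.0 kcal/mol, median -1.3 kcal/mol; this step's correction lies inside that range. To estimate a further step of this class, take 1.3 kcal/mol off its electronic barrier and expect to be within 1.3 kcal/mol, as for at least four in five counted steps. Applied here the rule yields 58.2 kcal/mol, the calculation 57.2 kcal/mol; that leaves 1.0 kcal/mol, which is inside the margin.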